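The reaction as drawn is `COC(=O)CC[S:3]C.C#C[CH2:2][Br:6]>>C#C[CH2:2][S@@+:3](C)CCC(=O)OC.[Br-:6]`. On the left stand two neutral molecules. S3 is a sulfide sulfur that carries a methyl group and a two-carbon chain ending in a methyl ester group. C2 is a methylene carbon with two heavy neighbours: Br6 and one end of a terminal carbon-carbon triple bond. On the right, S3 carries three carbon groups and a positive formal charge, and Br6 stands alone as bromide. The new bond S3-C2 forms, and C2-Br6 breaks.

As drawn, from left to right, this step is a bimolecular alkylation of a sulfide by an alkyl halide to a sulfonium salt.

The forecaster reasoned that the ester group was too remote to change S3 much. It judged S3 to be an ordinary dialkyl sulfide. The forecaster expected the neighbouring triple bond to delocalize the charge developing at C2. Bromide should leave readily from a long, weak carbon-bromine bond. The forecaster concluded that the barrier should lie somewhat below that of a simple methyl or ethyl bromide alkylation of a sulfide. For the energy of the whole step, the forecaster reasoned that the new ions would be well solvated. It also argued that a carbon-bromine bond would be traded for a weaker sulfur-carbon bond at a cationic sulfur. The step was expected to be mildly downhill.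

For the numbers that follow, barriers are counted from the separated molecules; unless something else is named they are given in electronic energy, in a conductor-like polarizable continuum model of acetonitrile, at ωB97M-V/def2-TZVP//B3LYP-D3(BJ)/ma-def2-SVP (with p functions on hydrogen); the geometries were optimised in that medium too. The climb to the saddle point comes out as a barrier of 16.3 kcal/mol in electronic energy above the separated molecules at ωB97M-V/def2-TZVP//B3LYP-D3(BJ)/ma-def2-SVP (with p functions on hydrogen) in a conductor-like polarizable continuum model of acetonitrile. Set against this climb, the blind forecast of 19.0 kcal/mol for the barrier in electronic energy above the separated molecules at ωB97M-V/def2-TZVP//B3LYP-D3(BJ)/ma-def2-SVP (with p functions on hydrogen) in a conductor-like polarizable continuum model of acetonitrile was 2.7 kcal/mol too high.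

The same saddle point can now be quoted in other kinds of energy. Zero-point motion comes first, with a barrier of 16.5 kcal/mol in electronic energy with zero-point energy above the separated molecules at ωB97M-V/def2-TZVP//B3LYP-D3(BJ)/ma-def2-SVP (with p functions on hydrogen) in a conductor-like polarizable continuum model of acetonitrile. Enthalpy is next, with a barrier of 16.7 kcal/mol in enthalpy above the separated molecules at ωB97M-V/def2-TZVP//B3LYP-D3(BJ)/ma-def2-SVP (with p functions on hydrogen) in a conductor-like polarizable continuum model of acetonitrile.

The free energy of activation is the free-energy gap between the saddle point and its starting state, the quantity that enters a rate constant. The harmonic treatment gives a barrier of 28.6 kcal/mol in free energy (harmonic, 1 atm) above the separated molecules at ωB97M-V/def2-TZVP//B3LYP-D3(BJ)/ma-def2-SVP (with p functions on hydrogen) in a conductor-like polarizable continuum model of acetonitrile. With the low modes handled differently, the figure is a barrier of 29.6 kcal/mol in free energy (low modes after Grimme, 1 atm) above the separated molecules at ωB97M-V/def2-TZVP//B3LYP-D3(BJ)/ma-def2-SVP (with p functions on hydrogen) in a conductor-like polarizable continuum model of acetonitrile. A change of standard state leads to a barrier of 26.7 kcal/mol in free energy (harmonic, 1 M) above the separated molecules at ωB97M-V/def2-TZVP//B3LYP-D3(BJ)/ma-def2-SVP (with p functions on hydrogen) in a conductor-like polarizable continuum model of acetonitrile. Both changes applied at once yield a barrier of 27.7 kcal/mol in free energy (low modes after Grimme, 1 M) above the separated molecules at ωB97M-V/def2-TZVP//B3LYP-D3(BJ)/ma-def2-SVP (with p functions on hydrogen) in a conductor-like polarizable continuum model of acetonitrile.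

The starting point of the count is a choice as well. The two partners can meet in a complex at the reactant end of the path, and that minimum offers a second zero. From there the calculation places the saddle point at a barrier of 19.9 kcal/mol in electronic energy above the complex of the two partners at ωB97M-V/def2-TZVP//B3LYP-D3(BJ)/ma-def2-SVP (with p functions on hydrogen) in a conductor-like polarizable continuum model of acetonitrile. The corresponding free-energy figure is a barrier of 20.6 kcal/mol in free energy (low modes after Grimme, 1 M) above the complex of the two partners at ωB97M-V/def2-TZVP//B3LYP-D3(BJ)/ma-def2-SVP (with p functions on hydrogen) in a conductor-like polarizable continuum model of acetonitrile. Counted from the complex of the two partners the barrier in electronic energy at B3LYP-D3(BJ)/ma-def2-SVP (with p functions on hydrogen) in a conductor-like polarizable continuum model of acetonitrile is 4.4 kcal/mol higher than counted from the separated molecules. The depth of the complex is no sharp number here: in a double-zeta basis close partners borrow each other's basis functions, and that lowers both the complex and the transition state by a few kcal/mol against the separated molecules.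

What remains is where the step leads. The step has a -5.3 kcal/mol reaction energy in electronic energy between the separate, relaxed molecules of the two sides at ωB97M-V/def2-TZVP//B3LYP-D3(BJ)/ma-def2-SVP (with p functions on hydrogen) in a conductor-like polarizable continuum model of acetonitrile. The blind forecast of -4.0 kcal/mol for the reaction energy in electronic energy between the separate, relaxed molecules of the two sides at ωB97M-V/def2-TZVP//B3LYP-D3(BJ)/ma-def2-SVP (with p functions on hydrogen) in a conductor-like polarizable continuum model of acetonitrile was 1.3 kcal/mol too high, which counts as a hit. The path has a -8.0 kcal/mol reaction energy in electronic energy between the minima at the two ends of the path at ωB97M-V/def2-TZVP//B3LYP-D3(BJ)/ma-def2-SVP (with p functions on hydrogen) in a conductor-like polarizable continuum model of acetonitrile. The geometry method gives a -7.9 kcal/mol reaction energy in electronic energy between the minima at the two ends of the path at B3LYP-D3(BJ)/ma-def2-SVP (with p functions on hydrogen) in a conductor-like polarizable continuum model of acetonitrile.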